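`CC(=O)[N-:8][N+:6](C)=[CH2:4].CC(=O)O[CH:9]=[CH2:3]`

Two bonds have to be made, C4-C9 and N8-C3, in the reaction `CC(=O)[N-:8][N+:6](C)=[CH2:4].CC(=O)O[CH:9]=[CH2:3]>>CC(=O)O[C@H:9]1[CH2:4][N:6](C)[N:8](C(C)=O)[CH2:3]1`. The step drawn here, read from left to right, is a 1,3-dipolar cycloaddition of an azomethine imine to an alkene. The first molecule, `[CH2:4]=[N+:6](C)[N-:8]C(C)=O`, is the azomethine imine, and its reacting chain runs C4, N6, N8. C4 is a methylene carbon, joined to N6 by a double bond. N6 bears a methyl group and the formal positive charge, and a single bond joins it to N8. N8 bears an acetyl group and the formal negative charge. The second molecule, `[CH2:3]=[CH:9]OC(C)=O`, is vinyl acetate, and it is the alkene. Its double bond is C9-C3: C3 is a methylene end with two hydrogens, and C9 bears one hydrogen and the oxygen of the acetate group. The new bond C4-C9 joins the methylene carbon of the azomethine imine to the oxygen-bearing carbon of the alkene. The new bond N8-C3 joins the acetyl-bearing nitrogen to the methylene end of the alkene. C4-N6 drops to a single bond, and C9-C3 drops to a single bond. The transition state has the endo shape. The product, `CC(=O)O[C@H:9]1[CH2:4][N:6](C)[N:8](C(C)=O)[CH2:3]1`, holds a new saturated ring of five atoms with its two nitrogens adjacent, and both formal charges are gone. N6 keeps its methyl group, N8 its acetyl group and C9, now a stereocentre, its acetate group, while C3 and C4 are methylene groups of the ring. Barriers from the separated molecules, in electronic energy, in the gas phase, on geometries optimised at B3LYP-D3(BJ)/def2-SVP. 11.3 kcal/mol at M06-2X/def2-TZVP, 10.6 kcal/mol at ωB97M-V/def2-TZVP: this step's barrier moves by -0.7 kcal/mol between the two. For that change the class's median is -0.2 kcal/mol over 95 steps computed alike; eight of ten lie between -0.7 kcal/mol and +0.1 kcal/mol; this step lies at the lower edge of that span. A small median move, -0.2 kcal/mol: on a next step of this class computed alike allow for 0.5 kcal/mol around the barrier at M06-2X/def2-TZVP with the median added: so near the sum came to the barrier at ωB97M-V/def2-TZVP in eight of ten or more of these steps. For this step the sum is 11.1 kcal/mol and the barrier at ωB97M-V/def2-TZVP 10.6 kcal/mol: 0.5 kcal/mol apart, within the allowance.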